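`C[Si](C)(C)O[C:9](=[CH2:6])[O:5][CH2:1]/[CH:2]=[CH:3]/Br`

We begin with the ring in which the bonds change: at the saddle point the reacting atoms C6, C9, O5, C1, C2 and C3 form a ring of six, and here is the step as drawn, `C[Si](C)(C)O[C:9](=[CH2:6])[O:5][CH2:1]/[CH:2]=[CH:3]/Br>>C[Si](C)(C)O[C:9]([CH2:6][C@@H:3](Br)[CH:2]=[CH2:1])=[O:5]`. Let us read the left side on the board. C6 is the methylene end of a double bond to C9. C9 carries O5 and a second oxygen, the one bearing the trimethylsilyl group. O5 is joined to C1, C1 is joined to C2, and C2 is double-bonded to C3, which carries the bromine. On the right side, C6-C3 forms and O5-C1 breaks. C9-O5 rises to a double bond, and so does C1-C2. C6-C9 drops to a single bond, and C2-C3 does too. As drawn, from left to right, this step is a Claisen-type [3,3]-sigmatropic rearrangement of an allyl vinyl or allyl aryl ether, sulfide or amine.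

The saddle point and the minima on both sides are optimised at B3LYP-D3(BJ)/def2-SVP, and the calculation finds the six ring atoms of the saddle point lying in a boat. Every other level we discuss today is a single point on those geometries. How high is this barrier at each level? What does each change of level do to it? Here the level is B3LYP-D3(BJ)/def2-SVP in the gas phase, energies are told in electronic energy and a barrier is measured from the reactant at its lowest located minimum, save where something else is named.

We take the shifts one change at a time, starting with the dispersion term. At B3LYP-D3(BJ)/def2-SVP, in electronic energy, the D3(BJ) dispersion term lowers the barrier, counted from the reactant at its lowest located minimum, by 3.6 kcal/mol. Next we keep the dispersion term and change the basis set. Set against B3LYP-D3(BJ)/def2-SVP, B3LYP-D3(BJ)/6-31G(d)//B3LYP-D3(BJ)/def2-SVP lowers the barrier, counted from the reactant at its lowest located minimum, by 2.0 kcal/mol; both barriers are in electronic energy in the gas phase. Now we stay with that basis set and take the dispersion term away. Set against B3LYP-D3(BJ)/def2-SVP, B3LYP/6-31G(d)//B3LYP-D3(BJ)/def2-SVP raises the barrier, counted from the reactant at its lowest located minimum, by 1.6 kcal/mol; both barriers are in electronic energy in the gas phase. The last change brings in another functional on the same basis set. Set against B3LYP-D3(BJ)/def2-SVP, M06-2X/6-31G(d)//B3LYP-D3(BJ)/def2-SVP raises the barrier, counted from the reactant at its lowest located minimum, by 6.5 kcal/mol; both barriers are in electronic energy in the gas phase.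

Now the barriers themselves, with the geometry's own level at the head of the board. There the calculation gives a barrier that comes to 23.0 kcal/mol in electronic energy above the reactant at its lowest located minimum at B3LYP-D3(BJ)/def2-SVP in the gas phase. Taking the levels in the same order, we write under it a barrier that comes to 26.6 kcal/mol in electronic energy above the reactant at its lowest located minimum at B3LYP/def2-SVP//B3LYP-D3(BJ)/def2-SVP in the gas phase. The next line holds a barrier that comes to 21.0 kcal/mol in electronic energy above the reactant at its lowest located minimum at B3LYP-D3(BJ)/6-31G(d)//B3LYP-D3(BJ)/def2-SVP in the gas phase. Then we add a barrier that comes to 24.6 kcal/mol in electronic energy above the reactant at its lowest located minimum at B3LYP/6-31G(d)//B3LYP-D3(BJ)/def2-SVP in the gas phase. The last line of this column holds a barrier that comes to 29.5 kcal/mol in electronic energy above the reactant at its lowest located minimum at M06-2X/6-31G(d)//B3LYP-D3(BJ)/def2-SVP in the gas phase.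

What about the two ends of the step, the reactant and the product? We start a second column in the same order of levels. At its head stands a reaction energy of -34.7 kcal/mol in electronic energy between the reactant and the product, each at its lowest located minimum at B3LYP-D3(BJ)/def2-SVP in the gas phase. Under it we write a reaction energy of -33.9 kcal/mol in electronic energy between the reactant and the product, each at its lowest located minimum at B3LYP/def2-SVP//B3LYP-D3(BJ)/def2-SVP in the gas phase. The next line holds a reaction energy of -36.4 kcal/mol in electronic energy between the reactant and the product, each at its lowest located minimum at B3LYP-D3(BJ)/6-31G(d)//B3LYP-D3(BJ)/def2-SVP in the gas phase. Then we add a reaction energy of -35.5 kcal/mol in electronic energy between the reactant and the product, each at its lowest located minimum at B3LYP/6-31G(d)//B3LYP-D3(BJ)/def2-SVP in the gas phase. The column closes with a reaction energy of -34.2 kcal/mol in electronic energy between the reactant and the product, each at its lowest located minimum at M06-2X/6-31G(d)//B3LYP-D3(BJ)/def2-SVP in the gas phase.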